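On seeing `C[C:3](=[CH:6]/N)/[C:5](C)=[N:1]/N` beside `C[C:3]1=[C:5](C)[N:1](N)[C@@H:6]1N`, the forecaster thought of an open conjugated chain whose two ends turn toward each other and join. What can be read off the drawings alone? C6-N1 forms, and with it a ring of four atoms closes. C3-C6 drops to a single bond, C5-C3 rises to a double bond, and C5-N1 drops to a single bond. An amino group stands on C6 and another on N1; C3 and C5 each bear a methyl group.

How high would such a closure be? The forecaster reasoned that a small ring costs energy and that conjugation would be given up on the way. It reasoned that the ends would have to rotate while the electrons reorganise, so the climb should be costly. The forecaster argued that the two amino groups would push the ends toward a polar meeting of partners, and it expected this to bring the barrier under that of an unsubstituted chain. Where on the path would the saddle point lie? The forecaster judged the product to be the poorer in energy of the two ends, so the transition state should look like the product. It pictured a ring already taking form there, and it expected the distance between C6 and N1 to be longer than a finished single bond.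

What has to be known to begin with is whether there is one saddle point and one motion to discuss. In the calculation the path has a single stage, and the saddle point carries a single imaginary frequency of 336i cm-1. The reacting atoms there form a ring of four atoms.

Next, how close are the two ends? The optimised structure has C6-N1 measuring 2.15 Å at the transition state, against C6-N1 measuring 1.55 Å at the product end of the path. On that distance, the blind forecast of 2.05 Å for C6-N1 at the transition state is 0.10 Å shorter than the calculated value and counts as a hit.

A length says nothing yet about how the electrons are shared, and for that a convention is needed: charges are IAO charges and bond orders are Wiberg bond orders in the IAO basis, at B3LYP-D3(BJ)/def2-SVP. The new contact comes with a C6-N1 bond order of 0.41 at the transition state. Along the old chain the saddle point shows a C3-C6 bond order of 1.21, a C5-C3 bond order of 1.46 and a C5-N1 bond order of 1.35. Set against the finished ring, C6-N1 has covered 42% of the way to its product bond order. The blind forecast that the transition state would be late does not hold: this is a central transition state.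

Do the two ends take on charge as they meet? The carbon end goes from a charge of 0.00 e on C6 at the reactant end of the path to a charge of 0.06 e on C6 at the transition state. The nitrogen end goes from a charge of -0.24 e on N1 at the reactant end of the path to a charge of -0.25 e on N1 at the transition state.

Only now does the question of energy come up, and it needs its terms fixed: what follows is electronic energy at ωB97M-V/def2-TZVP on geometries from B3LYP-D3(BJ)/def2-SVP in the gas phase wherever nothing else is named, with each barrier counted from the minimum at the reactant end of the path. What does closing the ring cost from end to end? The computed answer is a 21.1 kcal/mol reaction energy in electronic energy between the minima at the two ends of the path at ωB97M-V/def2-TZVP//B3LYP-D3(BJ)/def2-SVP in the gas phase. Does the height of the saddle point depend on the functional? Two other treatments can be asked; one yields a barrier in electronic energy above the minimum at the reactant end of the path at B3LYP-D3(BJ)/def2-SVP in the gas phase that comes to 45.9 kcal/mol. The other yields a barrier in electronic energy above the minimum at the reactant end of the path at M06-2X/def2-TZVP//B3LYP-D3(BJ)/def2-SVP in the gas phase that comes to 47.9 kcal/mol. The reference treatment of this text arrives at a barrier in electronic energy above the minimum at the reactant end of the path at ωB97M-V/def2-TZVP//B3LYP-D3(BJ)/def2-SVP in the gas phase that comes to 46.2 kcal/mol. As to that height, the blind forecast of 37.0 kcal/mol for the barrier in electronic energy above the minimum at the reactant end of the path at ωB97M-V/def2-TZVP//B3LYP-D3(BJ)/def2-SVP in the gas phase lies 9.2 kcal/mol under the calculated value.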